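The ring compound `Cl[C:6]1=[CH:1]C[CH:8]=[CH:5]1` is a five-membered ring holding two double bonds and one methylene group. Its chlorine sits on C6, next to the reacting end C1. The other reacting end, C8, carries only hydrogen. In the partner `[CH2:4]=[C:9](F)C=O`, C9 bears both a fluorine and the aldehyde group, while C4 is a plain methylene end.

Which bonds must change? C1-C4 forms and C8-C9 forms. C1-C6 drops to a single bond, C5-C8 drops to a single bond, and C4-C9 drops to a single bond. C6-C5 rises to a double bond. The reacting atoms make up a ring of six atoms at the transition state, whose shape is endo, with the aldehyde's carbonyl group s-cis to the reacting C4-C9 double bond. The product is the bicycle `O=C[C@@]1(F)C[C@@H]2C[C@H]1C=C2Cl`.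

How high should the climb be? The forecaster reasoned that the conjugated aldehyde would speed the addition relative to a plain alkene. It thought that the chlorine would slightly deactivate its ring. The fluorine was expected to add to the barrier, since C9 becomes a quaternary carbon. For the reaction energy the forecaster argued that turning two pi bonds into two sigma bonds should release much energy, and that the new bicycle would take some of it back.

An energy needs a convention, which is this: barriers are counted from the separated molecules; unless something else is named they are given in electronic energy, in the gas phase, at ωB97M-V/def2-TZVP//B3LYP-D3(BJ)/def2-SVP. For the saddle point the calculation finds a barrier in electronic energy above the separated molecules at ωB97M-V/def2-TZVP//B3LYP-D3(BJ)/def2-SVP in the gas phase that comes to 12.7 kcal/mol. On the height of this step, the blind forecast of 15.0 kcal/mol for the barrier in electronic energy above the separated molecules at ωB97M-V/def2-TZVP//B3LYP-D3(BJ)/def2-SVP in the gas phase was 2.3 kcal/mol too high. The two sides of the reaction are separated by a reaction energy in electronic energy between the separate, relaxed molecules of the two sides at ωB97M-V/def2-TZVP//B3LYP-D3(BJ)/def2-SVP in the gas phase that comes to -32.7 kcal/mol. The blind forecast of -31.0 kcal/mol for the reaction energy in electronic energy between the separate, relaxed molecules of the two sides at ωB97M-V/def2-TZVP//B3LYP-D3(BJ)/def2-SVP in the gas phase was 1.7 kcal/mol too high, which counts as a hit.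

What does the kind of energy do to the same saddle point? With the vibrational ground level included, going from electronic energy to electronic energy with zero-point energy at B3LYP-D3(BJ)/def2-SVP in the gas phase raises the barrier, counted from the separated molecules, by 1.8 kcal/mol. The next kind yields a barrier in enthalpy above the separated molecules at ωB97M-V/def2-TZVP//B3LYP-D3(BJ)/def2-SVP in the gas phase that comes to 13.9 kcal/mol. The harmonic treatment then leads to a barrier in free energy (harmonic, 1 atm) above the separated molecules at ωB97M-V/def2-TZVP//B3LYP-D3(BJ)/def2-SVP in the gas phase that comes to 27.6 kcal/mol. Treating the low modes differently results in a barrier in free energy (low modes after Grimme, 1 atm) above the separated molecules at ωB97M-V/def2-TZVP//B3LYP-D3(BJ)/def2-SVP in the gas phase that comes to 28.1 kcal/mol.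

The standard state of a free energy for dissolved species is a fixed reference concentration of each species, in place of a fixed reference pressure of a gas. With that change of reference the step has a barrier in free energy (low modes after Grimme, 1 M) above the separated molecules at ωB97M-V/def2-TZVP//B3LYP-D3(BJ)/def2-SVP in the gas phase that comes to 26.2 kcal/mol.

What do other levels make of the same geometries? Side by side, keeping the structures of the saddle point and of the minima on both sides as B3LYP-D3(BJ)/def2-SVP gave them, the barrier in electronic energy above the separated molecules in the gas phase is 5.1 kcal/mol at B3LYP-D3(BJ)/def2-SVP, 14.3 kcal/mol at B3LYP/6-31G(d), 9.4 kcal/mol at B3LYP-D3(BJ)/def2-TZVP, 10.0 kcal/mol at ωB97X-D/def2-SVP and 12.7 kcal/mol at ωB97M-V/def2-TZVP. Against the geometry's own level, going from B3LYP-D3(BJ)/def2-SVP to B3LYP/6-31G(d)//B3LYP-D3(BJ)/def2-SVP, in electronic energy in the gas phase, raises the barrier, counted from the separated molecules, by 9.2 kcal/mol. With the wider basis set, going from B3LYP-D3(BJ)/def2-SVP to B3LYP-D3(BJ)/def2-TZVP//B3LYP-D3(BJ)/def2-SVP, in electronic energy in the gas phase, raises the barrier, counted from the separated molecules, by 4.3 kcal/mol. With the other functional, going from B3LYP-D3(BJ)/def2-SVP to ωB97X-D/def2-SVP//B3LYP-D3(BJ)/def2-SVP, in electronic energy in the gas phase, raises the barrier, counted from the separated molecules, by 4.9 kcal/mol.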